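The ketene `C[C:9](=[C:4]=O)C(C)C` carries a methyl group and an isopropyl group on its terminal carbon C9, while its central carbon C4 bears the ketene oxygen. The aldehyde `[O:1]=[CH:6]CC(F)F` has a methylene group next to its carbonyl carbon C6, and the carbon beyond that methylene group carries two fluorines. The product `CC(C)[C@:9]1(C)[C:4](=O)[O:1][C@H:6]1CC(F)F` is a four-membered lactone. C9-C6 and C4-O1 are the new bonds, C9-C4 drops to a single bond, and C6-O1 drops to a single bond.

The forecaster reasoned that C4 would be the electrophilic site of the ketene and O1 the natural nucleophile. It argued that the methyl and isopropyl groups would donate electron density and make C4 less electrophilic. The forecaster thought that the fluorines would make C6 more receptive to attack by C9 and O1 a weaker nucleophile toward C4. It judged that these effects would roughly cancel, and it expected the dialkyl substitution to push the barrier up. For the overall change, the forecaster reasoned that two pi bonds would be traded for two sigma bonds. It expected the new ester carbonyl to be strongly stabilising, and it assumed that closing the ring and building the quaternary centre at C9 would cost energy. The balance should still be clearly downhill.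

What follows is electronic energy at ωB97M-V/def2-TZVP on geometries from B3LYP-D3(BJ)/def2-SVP in the gas phase wherever nothing else is named, with each barrier counted from the separated molecules. For the addition, the calculation gives a barrier in electronic energy above the separated molecules at ωB97M-V/def2-TZVP//B3LYP-D3(BJ)/def2-SVP in the gas phase that comes to 23.8 kcal/mol. The blind forecast of 31.0 kcal/mol for the barrier in electronic energy above the separated molecules at ωB97M-V/def2-TZVP//B3LYP-D3(BJ)/def2-SVP in the gas phase lies 7.2 kcal/mol over the calculated value. Across the whole step stands a reaction energy of -37.8 kcal/mol in electronic energy between the separate, relaxed molecules of the two sides at ωB97M-V/def2-TZVP//B3LYP-D3(BJ)/def2-SVP in the gas phase. The blind forecast of -26.0 kcal/mol for the reaction energy in electronic energy between the separate, relaxed molecules of the two sides at ωB97M-V/def2-TZVP//B3LYP-D3(BJ)/def2-SVP in the gas phase lies 11.8 kcal/mol over the calculated value.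

The barrier quoted above is one of several numbers for the same saddle point. With the saddle point and the minima on both sides kept as optimised at B3LYP-D3(BJ)/def2-SVP, the barrier in electronic energy above the separated molecules in the gas phase comes to 18.7 kcal/mol at B3LYP-D3(BJ)/def2-SVP, 24.2 kcal/mol at B3LYP-D3(BJ)/def2-TZVP, 21.3 kcal/mol at PBE0-D3(BJ)/def2-TZVP, 26.5 kcal/mol at ωB97X-D/def2-TZVP and 23.8 kcal/mol at ωB97M-V/def2-TZVP. Each of these levels can also be read as a shift from the level of the geometry. First, set against B3LYP-D3(BJ)/def2-SVP, B3LYP-D3(BJ)/def2-TZVP//B3LYP-D3(BJ)/def2-SVP raises the barrier, counted from the separated molecules, by 5.5 kcal/mol, both in electronic energy in the gas phase. Next, set against B3LYP-D3(BJ)/def2-SVP, PBE0-D3(BJ)/def2-TZVP//B3LYP-D3(BJ)/def2-SVP raises the barrier, counted from the separated molecules, by 2.6 kcal/mol, both in electronic energy in the gas phase. Finally, set against B3LYP-D3(BJ)/def2-SVP, ωB97X-D/def2-TZVP//B3LYP-D3(BJ)/def2-SVP raises the barrier, counted from the separated molecules, by 7.8 kcal/mol, both in electronic energy in the gas phase.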